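`C[c:2]1[n:4][n:6][cH:10][n:5][n:8]1.C[C:3](C)=[CH2:11]`

One group separates the two reactions. The six-membered ring `C[c:2]1[n:4][n:6][cH:10][n:5][n:8]1` is common to both, and so is the methyl group on C3 of its partner; the second group on C3 is a methyl group in `[CH2:11]=[C:3](C)C` and a methylsulfonyl group in `[CH2:11]=[C:3](C)S(C)(=O)=O`. The change therefore sits directly on a reacting atom. Reading the drawn product of the methyl member, `C[C:3]1(C)[CH2:11][C@H:10]2[N:5]=[N:8][C@:2]1(C)[N:4]=[N:6]2`, C2-C3 forms at that atom and C10-C11 forms at the methylene end, so a two-carbon bridge of C3 and C11 comes to span C2 and C10, and the ring keeps its six atoms. The methylsulfonyl product, `C[C@]1(S(C)(=O)=O)C[C@H]2N=N[C@]1(C)N=N2`, has the same skeleton.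

Three questions are open. What does a group on C3 do to the barrier? Does it touch C2-C3 alone, or C10-C11 at the far end of the alkene as well? And does the step end at another energy? Barriers are counted from the separated molecules; unless something else is named they are given in electronic energy, in the gas phase, at ωB97M-V/def2-TZVP//B3LYP-D3(BJ)/def2-SVP. On that footing, from the methyl member to the methylsulfonyl member the barrier in electronic energy above the separated molecules at ωB97M-V/def2-TZVP//B3LYP-D3(BJ)/def2-SVP in the gas phase goes up by 3.2 kcal/mol, from 15.4 kcal/mol to 18.6 kcal/mol.

Now the two transition states, with the bond at the changed atom as the natural place to start. By bond order is meant the Wiberg bond order in the IAO basis, at B3LYP-D3(BJ)/def2-SVP. How far has C2-C3 come in each member, and how far C10-C11 at the other end? The two members are about the same in the mean share of their change in bond order that the two forming bonds have made, the share of its change in bond order that C2-C3 has made and the share of its change in bond order that C10-C11 has made, all at the transition state. Within the methyl member, the two new bonds can also be set against each other: at the transition state of the methyl member, C2-C3 is less advanced than C10-C11.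

How evenly do the two new bonds grow in each case? The calculation finds a synchronicity of 0.77 at the transition state of the methyl member, beside a synchronicity of 0.82 at the transition state of the methylsulfonyl member. And where on the path do these structures stand? Here, the transition state is early in both members.

Where does the step end? For the two bicyclic products, the reaction energy in electronic energy between the separate, relaxed molecules of the two sides at ωB97M-V/def2-TZVP//B3LYP-D3(BJ)/def2-SVP in the gas phase for the methyl member, -23.6 kcal/mol, and that for the methylsulfonyl member, -22.8 kcal/mol, are about the same.

The geometries have barriers of their own to show, and the reader may set them beside the pair above: the barrier in electronic energy above the separated molecules at B3LYP-D3(BJ)/def2-SVP in the gas phase for the methyl member, 10.6 kcal/mol, and that for the methylsulfonyl member, 11.0 kcal/mol, are about the same.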